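`C[C:4](N)=[CH2:2].C=[CH:8][NH2:3]`

Which bonds between C4, C2, C8 and N3 have to be made and broken in `C[C:4](N)=[CH2:2].C=[CH:8][NH2:3]>>C=[CH:8][C:4](C)(N)[CH2:2][NH2:3]`? The class of this step gathers steps that start from two molecules, drawn from a public data set and recomputed at one level, in each of which, as here, a carbon-carbon bond forms, a carbon-nitrogen bond forms, a carbon-nitrogen bond breaks and a carbon-carbon double bond becomes a single bond. Membership goes by the changing bonds and by which of them share an atom, not by what else the molecules bear; the largest member has 10 non-hydrogen atoms.

What do you have in front of you? You start from two small alkenes, each with an amino group on one carbon of its double bond. One molecule is `[CH2:2]=[C:4](C)N`. Its C4 carries a methyl group and an amino group, and its double bond runs to C2, a methylene end. The other molecule is `C=[CH:8][NH2:3]`. Its C8 carries one hydrogen and the amino nitrogen N3, and its double bond runs to a methylene end of its own.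

Now, what happens to that nitrogen? You take it off one carbon and put it on another: the N3-C8 bond breaks, and C2-N3 forms. And what does C8 get in exchange? C4-C8 forms, and C4-C2 drops to a single bond. At the saddle point, the reacting atoms C4, C2, N3 and C8 form a ring of four atoms. Look at the product, `C=[CH:8][C:4](C)(N)[CH2:2][NH2:3]`: C4 now bears the methyl group, the amino group, a vinyl group through C8, and C2, which is a methylene carbon bearing the amino group of N3.

The two barriers told here count from the separated molecules; in this class two molecules meet at the saddle point; all at B3LYP-D3(BJ)/def2-SVP in the gas phase, the geometries and harmonic frequencies too. No vibration is ever at rest; what all of them keep at absolute zero is the zero-point energy, and its change enters the barrier. This step's barrier goes from 62.3 kcal/mol in electronic energy to 63.3 kcal/mol with zero-point energy: by +1.0 kcal/mol. The class is counted over 210 steps: their median correction is +1.1 kcal/mol, and four in five of them fall between +0.3 kcal/mol and +1.9 kcal/mol; the step told here lies inside that range. For a further step of the class: its electronic barrier plus 1.1 kcal/mol, margin 0.8 kcal/mol: enough in at least four of five counted steps. Applied here the rule yields 63.4 kcal/mol, the calculation 63.3 kcal/mol; that leaves 0.1 kcal/mol, which is inside the margin.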